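`CO[B:6](OC)[CH2:4][C:2]#[C:1]C.C[CH:9]=[O:8]>>CO[B:6](OC)[O:8][C@H:9](C)[C:1](C)=[C:2]=[CH2:4]`

`CO[B:6](OC)[CH2:4][C:2]#[C:1]C.[CH2:9]=[O:8]>>CO[B:6](OC)[O:8][CH2:9][C:1](C)=[C:2]=[CH2:4]`

The pair shown is made of two reactions of a single class: each time, from left to right as drawn, a propargylboration of an aldehyde, in which the far end of the triple bond takes the carbonyl carbon over a ring of six.

One group separates these two drawings: the methyl member has a methyl group on C9 where the hydrogen member has a hydrogen atom. On the left-hand side of each reaction stand two molecules. One is the same in both members: a four-carbon chain with a triple bond between C1 and C2, a methylene carbon C4 next to C2, and boron B6 on C4, with two methoxy groups on the boron. The other is the carbonyl partner, with C9 doubly bonded to O8: acetaldehyde in the methyl member, formaldehyde in the hydrogen member. On the right-hand side stands one molecule, an allene with the chain C1, C2, C4, which has C9 on C1 and the boron on O8. The right-hand side has two bonds that the left-hand side lacks, C1-C9 and B6-O8, and C4-B6 is gone. C2-C4 rises to a double bond, O8-C9 drops to a single bond, and C1-C2, triple on the left, is double on the right. The changed group sits directly on C9. On the left-hand side that is the carbonyl carbon, next to O8; on the right-hand side it is the carbon linking O8 to C1.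

A reaction energy is, for both members, the difference between the separate, relaxed molecules of the two sides, left-hand side subtracted from right-hand side; structures are not part of the comparison: reactants and products are the gas-phase ones in both media; only the medium changes; the reaction energies stay electronic and at B3LYP-D3(BJ)/def2-SVP; which member has the lower, that is the more negative, reaction energy is said only for differences above 1.0 kcal/mol.

In the gas phase the methyl member shows a reaction energy of -44.5 kcal/mol, the hydrogen member one of -50.3 kcal/mol, so that the hydrogen member lies 5.8 kcal/mol lower.

In a conductor-like polarizable continuum model of toluene, -42.4 kcal/mol is computed as the reaction energy of the methyl member, -48.6 kcal/mol as that of the hydrogen member; the difference comes to 6.2 kcal/mol, and the lower value belongs to the hydrogen member.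

Run the hydrogen member's reaction forwards and the methyl member's backwards, on paper: the energy of that exchange is the hydrogen member's reaction energy less the methyl member's.

Putting the conductor-like model of toluene in place of the gas phase shifts the methyl member's reaction energy by +2.1 kcal/mol and the hydrogen member's by +1.7 kcal/mol; the difference between the two changes by 0.4 kcal/mol, from -5.8 kcal/mol to -6.2 kcal/mol.

For 37 counted pairs from 41 reactions of the class, by size, reaction energies shift by 1.9 kcal/mol in the median and differences change by 0.2 kcal/mol; eight in ten differences change by no more than 0.4 kcal/mol; ranking is possible in the gas phase for 26 pairs: in the conductor-like model of toluene the ranking comes out the same in 26, opposite in none, too close to call in none; the pairs counted for the class include this pair.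

On a further pair from this class, the difference in the conductor-like model of toluene can be put equal to the one in the gas phase, a rule that is off by 0.4 kcal/mol or less eight times out of ten; of the 26 ranked pairs the ranking survives in 26; one reaction energy alone shifts by 1.9 kcal/mol in the median, at least double the 0.2 kcal/mol of a difference; whether the continuum model is right in itself, these counts do not say.

The rule, applied to this pair, misses by 0.4 kcal/mol, within the 0.4 kcal/mol allowed; in the gas phase as in the conductor-like model of toluene, the lower reaction energy belongs to the hydrogen member.

How often such an estimate holds was counted on some computed cases of the class; for further cases it may hold less often.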